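Exam question: by which bond changes does `CC(C)=C(C)C` react with `C=N` to give `C=C(C)C(C)(C)CN`, and how high is the barrier on the way?

The answer starts at the reactant end, with the labelled structures. In `C[C:9](C)=[C:5](C)[CH3:6]` the double bond is C9-C5; C9 carries two methyl groups, and C5 carries one methyl group and a second one, C6, which holds H6. In `[NH:3]=[CH2:2]` the double bond is C2-N3, with C2 as the methylene end and N3 bearing one hydrogen of its own. The labelled product is `C[C:9](C)([CH2:2][NH2:3])[C:5](C)=[CH2:6]`: C9 now carries C2, N3 now carries the former H6, and C6 is a methylene end on C5. Reading the two structures against each other, two bonds form, C9-C2 and N3-H6, and one bond breaks, C6-H6. C9-C5 drops to a single bond, C5-C6 rises to a double bond, and C2-N3 drops to a single bond. The six atoms C9, C2, N3, H6, C6 and C5 are the reacting atoms.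

Three things are open. Where on the path does the transition state lie? How high does it stand? Do the bonds change together or one after the other?

To follow the path, two conventions are needed. The level is B3LYP-D3(BJ)/def2-SVP in the gas phase and the energies are given in electronic energy, unless something else is named; a barrier is counted from the complex of the two partners. Charges are IAO charges and bond orders are Wiberg bond orders in the IAO basis. The three distances to watch are C9-C2, N3-H6 and C6-H6. In the calculation, at 2% of the stretch of the path in which the bonds change the electronic energy at B3LYP-D3(BJ)/def2-SVP in the gas phase is 7.0 kcal/mol above the complex of the two partners, with C9-C2 at 2.60 Å (bond order 0.05), N3-H6 at 2.05 Å (0.05), C6-H6 at 1.11 Å (0.89).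

The next place to look is the saddle point, where the reacting atoms form a ring of six atoms. The transition state comes at 51% of the stretch of the path in which the bonds change, and judged by how far the bond changes have come, the transition state is central. The path runs in one stage. The same three distances tell what the ring looks like there. At 51% of the stretch of the path in which the bonds change the electronic energy at B3LYP-D3(BJ)/def2-SVP in the gas phase is 24.6 kcal/mol above the complex of the two partners, with C9-C2 at 2.19 Å (bond order 0.37), N3-H6 at 1.34 Å (0.44), C6-H6 at 1.37 Å (0.46). The climb to this saddle point comes out as a barrier of 24.6 kcal/mol in electronic energy above the complex of the two partners at B3LYP-D3(BJ)/def2-SVP in the gas phase. The second figure for it is a barrier of 30.3 kcal/mol in electronic energy above the complex of the two partners at ωB97M-V/def2-TZVP//B3LYP-D3(BJ)/def2-SVP in the gas phase.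

Now the sequence of the bonds, each taken at the middle of its own change. C9-C2 reaches half of its change at 56% of the stretch of the path in which the bonds change; N3-H6 reaches half of its change at 52% of that stretch; C6-H6 reaches half of its change at 51% of that stretch. For the two bonds to H6, C6-H6 and N3-H6 are about equally far along at the transition state.

Beyond the saddle point, the same three distances are worth one more look. At 95% of the stretch of the path in which the bonds change the electronic energy at B3LYP-D3(BJ)/def2-SVP in the gas phase is 4.0 kcal/mol below the complex of the two partners, with C9-C2 at 1.78 Å (bond order 0.83), N3-H6 at 1.02 Å (0.88), C6-H6 at 2.06 Å (0.04). The point at 95% of that stretch is not the path's end: its energy stands 12.9 kcal/mol above the minimum at the product end of the path. The step has a -16.9 kcal/mol reaction energy in electronic energy between the minima at the two ends of the path at B3LYP-D3(BJ)/def2-SVP in the gas phase.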